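The groups at the reacting atoms can be read off the reaction as drawn, `[CH3:8][OH:5].C[C:7](C)=[N:1]c1cccnc1>>[CH2:8]=[O:5].C[CH:7](C)[NH:1]c1cccnc1`. As drawn, from left to right, this step is an uncatalysed transfer of two hydrogens from an alcohol to an imine. In methanol `[CH3:8][OH:5]`, C8 carries three hydrogens, among them H8, and its one remaining bond goes to the hydroxyl oxygen O5, which carries H5. In the imine `C[C:7](C)=[N:1]c1cccnc1`, C7 carries two methyl groups and a double bond to N1, and it holds no hydrogen. N1 holds none either: its remaining bond goes to a pyridine ring. That ring has six members, and its ring nitrogen stands two bonds from the ring carbon that carries the imine nitrogen. All four species are drawn neutral, with no formal charge.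

Six atoms carry the change: C8, O5 and H8, H5 on the alcohol side, C7 and N1 on the imine side. Two bonds break, H8-C8 and O5-H5. Two bonds form, H8-C7 and H5-N1. H8 thus passes from carbon to carbon, and H5 from oxygen to nitrogen. C8-O5 rises to a double bond, and C7-N1 drops to a single bond. The two methyl groups and the pyridine ring are drawn alike on both sides. The products are formaldehyde `[CH2:8]=[O:5]`, whose C8 keeps two hydrogens, and the secondary amine `C[CH:7](C)[NH:1]c1cccnc1`, in which C7 now bears the former H8 and N1 now bears the former H5. Electronic energies in the gas phase, barriers from the separated molecules; both levels on geometries from B3LYP-D3(BJ)/def2-SVP. 25.8 kcal/mol at B3LYP/def2-SVP, 19.2 kcal/mol at B3LYP-D3(BJ)/def2-SVP: this step's barrier moves by -6.6 kcal/mol between the two. For that change the class's median is -6.7 kcal/mol over 62 steps computed alike; eight of ten lie between -8.2 kcal/mol and -5.8 kcal/mol; this step lies inside that span. Add the class's median to a barrier at B3LYP/def2-SVP: in eight of ten or more of these steps the sum lay within 1.5 kcal/mol of the barrier at B3LYP-D3(BJ)/def2-SVP; on a next step of the class allow for as much. For this step the sum is 19.1 kcal/mol and the barrier at B3LYP-D3(BJ)/def2-SVP 19.2 kcal/mol: 0.1 kcal/mol apart, within the allowance; taken as it is, the barrier at B3LYP/def2-SVP misses that at B3LYP-D3(BJ)/def2-SVP by 6.6 kcal/mol; this step is itself among the 62 steps counted. B3LYP-D3(BJ)/def2-SVP puts this step's barrier too low: on the same geometries ωB97M-V/def2-TZVP gives 30.6 kcal/mol.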